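Bonds to sort out, in this step as drawn: `c1cc([C@H:9]2[N:5]=[CH:6][CH2:8]2)ccn1>>c1cc(/[CH:9]=[N:5]/[CH:6]=[CH2:8])ccn1`. C8-C9 breaks. C8-C6 rises to a double bond, N5-C9 rises to a double bond, and C6-N5 drops to a single bond. Reading the left side: a ring of four atoms, C9, N5, C6 and C8, with a double bond between N5 and C6 and the pyridine ring hanging on C9. Reading the right side: an open chain running C8, C6, N5, C9, with the pyridine ring still on C9. N5 stays bonded to both C6 and C9 on both sides. C9 is drawn as a stereocentre on the left, and that stereocentre is gone on the right.

As drawn, from left to right, this step is a four-electron ring opening of a 1-azetine.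

The saddle point and the minima on both sides were optimised at B3LYP-D3(BJ)/def2-SVP, and every other level here is a single point on those geometries. What does each other level do to the barrier of this step? Which way does each shift go, and how many kcal/mol is it worth? What barrier and what reaction energy does each level give?

Conventions, for later me: the level is B3LYP-D3(BJ)/def2-SVP in the gas phase and the energies are given in electronic energy, unless something else is named; a barrier is counted from the reactant at its lowest located minimum.

Shifts before barriers. Start with a change of basis set alone: set against B3LYP-D3(BJ)/def2-SVP, B3LYP-D3(BJ)/def2-TZVP//B3LYP-D3(BJ)/def2-SVP lowers the barrier, counted from the reactant at its lowest located minimum, by 1.4 kcal/mol, both in electronic energy in the gas phase. Next a change of functional, with the basis set of the geometry's level kept: set against B3LYP-D3(BJ)/def2-SVP, ωB97X-D/def2-SVP//B3LYP-D3(BJ)/def2-SVP raises the barrier, counted from the reactant at its lowest located minimum, by 5.9 kcal/mol, both in electronic energy in the gas phase. Now that new functional with the basis set from the opening comparison: set against B3LYP-D3(BJ)/def2-SVP, ωB97X-D/def2-TZVP//B3LYP-D3(BJ)/def2-SVP raises the barrier, counted from the reactant at its lowest located minimum, by 4.6 kcal/mol, both in electronic energy in the gas phase. One basis set remains for it: set against B3LYP-D3(BJ)/def2-SVP, ωB97X-D/6-311+G(d,p)//B3LYP-D3(BJ)/def2-SVP raises the barrier, counted from the reactant at its lowest located minimum, by 4.9 kcal/mol, both in electronic energy in the gas phase.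

Now the barriers themselves, in the same order. For opening the ring, the geometry's own level has a 27.0 kcal/mol barrier in electronic energy above the reactant at its lowest located minimum at B3LYP-D3(BJ)/def2-SVP in the gas phase. The next line in my notes is a 25.6 kcal/mol barrier in electronic energy above the reactant at its lowest located minimum at B3LYP-D3(BJ)/def2-TZVP//B3LYP-D3(BJ)/def2-SVP in the gas phase. After it comes a 32.9 kcal/mol barrier in electronic energy above the reactant at its lowest located minimum at ωB97X-D/def2-SVP//B3LYP-D3(BJ)/def2-SVP in the gas phase. Then I write down a 31.7 kcal/mol barrier in electronic energy above the reactant at its lowest located minimum at ωB97X-D/def2-TZVP//B3LYP-D3(BJ)/def2-SVP in the gas phase. That leaves a 31.9 kcal/mol barrier in electronic energy above the reactant at its lowest located minimum at ωB97X-D/6-311+G(d,p)//B3LYP-D3(BJ)/def2-SVP in the gas phase.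

Now the two ends of the step, the open chain on the right set against the ring on the left. The geometry's own level has a -14.6 kcal/mol reaction energy in electronic energy between the separate, relaxed molecules of the two sides at B3LYP-D3(BJ)/def2-SVP in the gas phase. Next on the list is a -15.6 kcal/mol reaction energy in electronic energy between the separate, relaxed molecules of the two sides at B3LYP-D3(BJ)/def2-TZVP//B3LYP-D3(BJ)/def2-SVP in the gas phase. After it comes a -7.4 kcal/mol reaction energy in electronic energy between the separate, relaxed molecules of the two sides at ωB97X-D/def2-SVP//B3LYP-D3(BJ)/def2-SVP in the gas phase. Then I note a -8.3 kcal/mol reaction energy in electronic energy between the separate, relaxed molecules of the two sides at ωB97X-D/def2-TZVP//B3LYP-D3(BJ)/def2-SVP in the gas phase. The list closes with a -7.5 kcal/mol reaction energy in electronic energy between the separate, relaxed molecules of the two sides at ωB97X-D/6-311+G(d,p)//B3LYP-D3(BJ)/def2-SVP in the gas phase.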